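Of the bonds to be made and broken in `C[C:4]1(C)[S:7][CH:8]=[CH:6][CH:5]=[C:3]1c1ccc([N+](=O)[O-])cc1>>C[C:4](C)=[C:3](c1ccc([N+](=O)[O-])cc1)/[CH:5]=[CH:6]\[CH:8]=[S:7]`, S7-C4 is the one that goes: it breaks, and no pair of atoms that starts apart ends up joined. The starting material is a six-membered ring holding one sulfur and five carbons. S7 sits between C4 and C8. C4 is the saturated ring carbon and carries two methyl groups. Its other ring neighbour is C3, which carries a para-nitrophenyl group and is double-bonded to C5. C5, C6 and C8 each carry one hydrogen, and C6 is double-bonded to C8. Once the ring is open, the product is a chain with sulfur at one end and C4 near the other, and every double bond along it has moved over by one position. S7-C8 rises to a double bond, which gives the chain a carbon-sulfur double bond at its end. C6-C8 drops to a single bond. C5-C6 rises to a double bond, drawn cis. C3-C5 drops to a single bond. C4-C3 rises to a double bond, which makes C4 an alkene carbon.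

As drawn, this reaction is a six-electron ring opening of a 2H-thiopyran, in which the bond from sulfur to the saturated ring carbon breaks, to an open-chain thiocarbonyl compound with a cis middle double bond; a card (a summary in numbers, counted over reactions of one class) of that class is counted over 37 such reactions that we have computed ourselves; they all start from 2,2-dimethyl-2H-thiopyran, a 2,2-dimethyl-2H-thiopyran with one further group at position 3, 4, 5 or 6, or a 2H-thiopyran whose only group stands at position 6. Measured from the minimum at the reactant end of the path, every barrier here is an electronic energy at ωB97M-V/def2-TZVP//B3LYP-D3(BJ)/def2-SVP in the gas phase. The card's median barrier is 31.6 kcal/mol, and eight of ten of its barriers lie between 30.2 kcal/mol and 32.4 kcal/mol. With each member left out in turn, the median of the others misses its barrier by 1.2 kcal/mol on the mean and comes within two kcal/mol for 89% of them. For this reaction the estimate, the median of the other members, is 31.5 kcal/mol. This reaction's barrier from the calculation itself is 31.6 kcal/mol. The range of eight in ten of the card's barriers has this one inside it. At 0.1 kcal/mol too low, the estimate's miss is smaller than the card's mean error of 1.2 kcal/mol. At the saddle point, eight of ten of the card's reactions show S7-C4 at 2.61 Å to 2.70 Å; estimate 2.65 Å, calculation 2.66 Å.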